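Student: How high is the barrier when these two molecules close a four-membered ring, and what does the transition state look like?

On seeing the structures, the forecaster thought of a ring closure between a cumulated carbonyl compound and a cyclic enol ether. Before I retell that reasoning, let me fix the names, which I shall use throughout: partner A is `CO[C:4](C)=[C:8]=O`, which bears C4 and C8, and partner B is `[CH:6]1=[CH:5]OCC1`, which bears C5 and C6. The drawn structures tell us what has to happen. C4 bears a methoxy group and a methyl group, and C8 is the carbon that carries the carbonyl oxygen. In the five-membered ring of the other molecule, C5 is the carbon joined to the ring oxygen and C6 is its neighbour across the double bond. In the product, `CO[C@@:4]1(C)[C:8](=O)[C@@H:6]2CCO[C@@H:5]21`, C4-C5 forms and C8-C6 forms, so a four-membered ring now shares an edge with the five-membered one.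

Now the reasoning from the structures alone. The forecaster reasoned that the two new bonds would be made in one event but very unevenly. It reasoned that the main interaction should be at the carbonyl-bearing carbon, since that carbon was thought to offer a low-lying orbital to the incoming alkene. The bond at C8 was therefore expected to be partly made at the saddle point, while the ring-closing bond at C4 was expected to remain very long. On the energy, the forecaster argued that the methoxy group on C4 should push electron density toward C8 and make that carbon a weaker electrophile. It thought that the ring oxygen on C5 should make the alkene more reactive, but that the pair as a whole would get only a limited push. The forecaster concluded that the barrier should be neither very small nor very large. Lastly, the forecaster judged that the geometry at the saddle point would still look more like the two partners than like the ring, so the transition state was expected to be early.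

Let us go through the calculation patiently, geometry before energy. Take the ring-closing bond to begin with: the optimised saddle point has a C4-C5 distance of 2.90 Å at the transition state. For this distance, the forecast of 2.80 Å for C4-C5 came out 0.10 Å too short, which counts as a hit. At the carbonyl carbon the same structure shows a C8-C6 distance of 1.98 Å. The forecast of 2.02 Å for C8-C6 came out 0.04 Å too long, which counts as a hit. For scale, the finished ring has a C4-C5 distance of 1.55 Å at the product end of the path and a C8-C6 distance of 1.54 Å.

Lengths are one way of asking how far a bond has come; bond orders are another. A word on definitions: the charges are IAO charges and the bond orders are of Wiberg's kind, in the IAO basis, at B3LYP-D3(BJ)/def2-SVP. On that scale, the bond order of C8-C6 at the transition state, 0.40, is larger than that of C4-C5, 0.05. Expressed as progress toward the product, C8-C6 has covered 43% of the way to its product bond order at the transition state, whereas C4-C5 has covered 6% of the way to its product bond order. Electrons have also moved between the molecules, for partner A has taken up 0.34 e of charge at the transition state. The frontier orbitals of the two molecules can be set beside that transfer: the gap from the HOMO of partner B to the LUMO of partner A at B3LYP-D3(BJ)/def2-SVP, 4.4 eV, is smaller than the gap from the HOMO of partner A to the LUMO of partner B at B3LYP-D3(BJ)/def2-SVP, 6.7 eV. Averaging over the pair of new bonds, the two forming bonds have made 24% of their change in bond order on average at the transition state. As to where the saddle point lies along the path, the blind forecast that the transition state would be early holds: the saddle point is early.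

That leaves your question about the height. One convention has to be stated beforehand: unless something else is named, an energy here is an electronic energy at ωB97M-V/def2-TZVP on geometries from B3LYP-D3(BJ)/def2-SVP in the gas phase, and a barrier is counted from the complex of the two partners. It helps to ask what reaching the saddle-point geometry costs each molecule, and here the electronic distortion energy of partner A at B3LYP-D3(BJ)/def2-SVP in the gas phase, 17.9 kcal/mol, is larger than that of partner B, 4.6 kcal/mol. Against that cost stands an electronic interaction energy of -25.3 kcal/mol between the two distorted partners at the transition state at B3LYP-D3(BJ)/def2-SVP in the gas phase. From one end of the path to the other, the ring closure comes with a reaction energy in electronic energy between the minima at the two ends of the path at ωB97M-V/def2-TZVP//B3LYP-D3(BJ)/def2-SVP in the gas phase that comes to -33.8 kcal/mol. The height itself depends on the functional that evaluates the fixed geometries: the barrier in electronic energy above the complex of the two partners in the gas phase, always with the saddle point and the minima on both sides as optimised at B3LYP-D3(BJ)/def2-SVP, comes to 3.5 kcal/mol at B3LYP-D3(BJ)/def2-SVP, 5.8 kcal/mol at M06-2X/def2-TZVP, 0.8 kcal/mol at PBE0-D3(BJ)/def2-SVP, 2.1 kcal/mol at PBE0-D3(BJ)/def2-TZVP and 6.4 kcal/mol at ωB97M-V/def2-TZVP. On the barrier, then, the blind forecast of 16.0 kcal/mol for the barrier in electronic energy above the complex of the two partners at ωB97M-V/def2-TZVP//B3LYP-D3(BJ)/def2-SVP in the gas phase came out 9.6 kcal/mol too high.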